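`CO[C:9]1=[N:7][C@H:1](c2ccccc2Cl)[CH2:5]1`

One bond has to be broken and no new link between separate atoms has to be made: C5-C1 breaks, C5-C9 rises to a double bond, N7-C1 rises to a double bond, and C9-N7 drops to a single bond. The full change is `CO[C:9]1=[N:7][C@H:1](c2ccccc2Cl)[CH2:5]1>>CO[C:9](/[N:7]=[CH:1]\c1ccccc1Cl)=[CH2:5]`.

The starting material is `CO[C:9]1=[N:7][C@H:1](c2ccccc2Cl)[CH2:5]1`, a four-membered ring of three carbons and one nitrogen. Going round the ring, C9 is double-bonded to N7, N7 is joined to C1, C1 to C5, and C5 back to C9. C9 carries a methoxy group, with its oxygen bound directly to the ring carbon. C1 carries one hydrogen and a phenyl ring that has a chlorine on the carbon next to the point of attachment. C1 is the one stereocentre in the molecule, drawn with a single configuration. C5 is a methylene with two hydrogens and no other group.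

The product is `[CH2:5]=[C:9](/[N:7]=[CH:1]\c1ccccc1Cl)OC`, an open chain that runs C5, C9, N7, C1. It has a double bond at each end and a single bond in the middle, so it is a diene with a nitrogen in the chain. C5 and C1, neighbours in the ring, now stand at opposite ends of that chain. C5 is the methylene end, still with its two hydrogens. The methoxy group stays on C9, the carbon next to that methylene end. The chlorophenyl group stays on C1, which keeps its one hydrogen and is now double-bonded to N7. C1 has three neighbours in the product, so the stereocentre of the ring is gone. The double bond at C1 is drawn in the (Z) form. The chlorine stays in its place on the phenyl ring. The reaction is an isomerisation: no atom enters or leaves, and no hydrogen moves from one heavy atom to another.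

A card of this reaction's class is counted over 35 reactions that we have computed ourselves, each with a path that joins its two ends; each is, as drawn, a four-electron ring opening of a 1-azetine; all of them are computed here along the path that forms the new stereogenic double bond in the (Z) form, start from a 2-methoxy-1-azetine with a group at position 4, a 2-phenyl-1-azetine with a group at position 4, a 4-methyl-1-azetine with a group at position 2 or a 1-azetine with a group at position 3, and have 11 to 15 non-hydrogen atoms in all. A barrier counts from the minimum at the reactant end of the path; all energies are electronic, at ωB97M-V/def2-TZVP//B3LYP-D3(BJ)/def2-SVP in the gas phase. On the card the middle eight tenths of the barriers run from 37.4 kcal/mol to 43.8 kcal/mol, around a median of 41.9 kcal/mol. Tried on its own members, each left out in turn, the median of the others misses the calculated barrier by 1.8 kcal/mol on the mean; 69% of these estimates lie within two kcal/mol. The card's estimate for this reaction, made without it, comes to 41.8 kcal/mol. Computed for this reaction itself, the barrier is 43.4 kcal/mol. That lies inside the span of the card's middle eight tenths. The estimate is 1.6 kcal/mol too low; this miss is about as large as the card's mean error, 1.8 kcal/mol. At the saddle point, C5-C1: between 2.15 Å and 2.23 Å in eight of ten of the card's reactions, 2.16 Å by the card's estimate, 2.22 Å in the calculation. By how far its bonds have changed, this is a central transition state.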